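Two bonds have to be made in `O=C(C(F)(F)F)[C:8]#[N+:7][S-:6].CCS(=O)(=O)[C:2]#[N:3]>>CCS(=O)(=O)[c:2]1[s:6][n:7][c:8](C(=O)C(F)(F)F)[n:3]1`: C8-N3 forms and S6-C2 forms, and none breaks. C8-N7 and N3-C2 still join the same atoms on the right, but each is drawn as a triple bond on the left and as a ring bond on the right.

Look at the two molecules on the left. One is a nitrile sulfide, a chain of three atoms running C8, N7, S6, with a triple bond between C8 and N7, a formal plus charge on N7 and a formal minus charge on S6. The other is ethanesulfonyl cyanide, a nitrile in which C2 is triple-bonded to N3.

As drawn, from left to right, this step is a 1,3-dipolar cycloaddition of a nitrile sulfide to a nitrile.

Now take the partners end by end. S6 and C8 are the two ends of the chain, and C2 and N3 are the two atoms of the nitrile group. Each end of the chain takes one of these atoms: C8 meets N3, and S6 meets C2. N7 sits in the middle of the chain and gains no new partner.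

Next, see what each reacting atom carries. C8 bears a trifluoroacetyl group: a ketone carbonyl carbon is bonded directly to C8, and that carbon holds a trifluoromethyl group. C2 bears an ethylsulfonyl group: its sulfur is bonded directly to C2 and holds two oxygens and an ethyl group. S6 has no substituent and is bonded to N7 alone. N3 has none either and is bonded to C2 alone. No reacting atom carries a hydrogen.

The product is a thiadiazole, a five-membered ring of one sulfur, two nitrogens and two carbons. Walking round it from the sulfur, the atoms run S6, N7, C8, N3, C2 and back to S6. The nitrogen-sulfur bond of the chain stays and is now part of the ring. C8 stands between the two nitrogens, and C2 stands between N3 and S6. The trifluoroacetyl group stays on C8 and the ethylsulfonyl group stays on C2, both untouched as drawn. The formal charges on N7 and S6 are gone in the drawn product.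

How far a bond has come means the share that it has made of its change in Wiberg bond order between the path's two ends; energies are electronic, at B3LYP-D3(BJ)/def2-SVP, in the gas phase, counted from the complex of the two partners. The step has a barrier of 5.0 kcal/mol and a reaction energy of -53.8 kcal/mol. At the saddle point C8-N3 measures 2.26 Å (bond order 0.20) and S6-C2 measures 2.53 Å (bond order 0.26). On the mean the two forming bonds have come 18% of their way at the saddle point; the 55 steps of its class computed alike show a median of 20%, eight of ten between 17% and 22%: this step lies at the lower edge of that span, within a point of its end. Of these steps the half with a reaction energy of -51.7 kcal/mol or under has its saddle points at a median of 18%, the other half at 21%: in this class the bonds have come less far at the saddle points of the more downhill steps; this step is of the more downhill half. From class to class: of the 154 classes computed alike, the third whose median reaction energies are the most downhill (-108.0 kcal/mol to -35.0 kcal/mol) has its classes' saddle points at a median of 26%, the middle third 39%, the third at the uphill end (-10.0 kcal/mol to +38.3 kcal/mol) 51%; this step's class, at -51.7 kcal/mol, is of the first third; for related steps textbooks know this direction, the more downhill the earlier the saddle point, as the Hammond postulate. A next step of this step's class has 3 points to allow for around the class's median: eight of ten or more of its steps keep within that; less far the more downhill that next step is. For steps of this kind the more reliable ωB97M-V/def2-TZVP puts the reaction energy about 8 kcal/mol lower than B3LYP-D3(BJ)/def2-SVP does, which would make it about -62 kcal/mol for this step. At ωB97M-V/def2-TZVP the median reaction energy for this step's class would be about -60 kcal/mol in place of -51.7 kcal/mol.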